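Look at the two reactions as drawn before you think about any energy. The cyano member is `C/[CH:4]=[CH:2]/[CH:1]=[CH:3]/C#N.N#C/[CH:9]=[CH:5]/Cl>>C[C@H:4]1[CH:2]=[CH:1][C@@H:3](C#N)[C@H:5](Cl)[C@H:9]1C#N` and the chloro member is `C/[CH:4]=[CH:2]/[CH:1]=[CH:3]/Cl.N#C/[CH:9]=[CH:5]/Cl>>C[C@@H:4]1[CH:2]=[CH:1][C@H:3](Cl)[C@@H:5](Cl)[C@@H:9]1C#N`. In each, a diene with a methyl group on C4 meets an alkene that has a cyano group on C9 and a chlorine on C5. Two bonds form, C4-C9 and C3-C5, and the product holds a ring of six atoms. What is changed? Only the group on C3, a cyano group in one case and a chlorine in the other. Where does it sit? Directly on an atom that gains a bond, at the end of the diene that joins C5.

What would you say from the structures alone? The forecaster reasoned that the alkene is poor in electrons and would want a diene as rich in electrons as possible. It thought that a chlorine on the diene end would weaken the diene only slightly, since its lone pairs should give back some of what it pulls away. A cyano group there was expected to pull without giving anything back, so that the two partners would be alike electronically and poorly paired. The forecaster therefore expected the chloro member to have the lower barrier.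

One convention before any energy: barriers are counted from the separated molecules; unless something else is named they are given in electronic energy, in the gas phase, at ωB97M-V/def2-TZVP//B3LYP-D3(BJ)/def2-SVP. On the order of the two members, the blind forecast that the chloro member would have the lower barrier holds: the barrier in electronic energy above the separated molecules at ωB97M-V/def2-TZVP//B3LYP-D3(BJ)/def2-SVP in the gas phase for the cyano member, 21.1 kcal/mol, is higher than that for the chloro member, 19.4 kcal/mol. The barrier in electronic energy above the separated molecules at ωB97M-V/def2-TZVP//B3LYP-D3(BJ)/def2-SVP in the gas phase of the chloro member lies 1.7 kcal/mol below that of the cyano member. As for the size of that gap, the blind forecast of 3.0 kcal/mol for the gap by which the chloro member would lie below the other, both barriers taken in electronic energy above the separated molecules at ωB97M-V/def2-TZVP//B3LYP-D3(BJ)/def2-SVP in the gas phase, came out 1.3 kcal/mol too large, which counts as a hit.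

Now turn to the two transition states, each a ring of six reacting atoms, endo. The changed group stands on C3. Ask about C3-C5 and its partner bond within each member. For the cyano case, C4-C9 at the transition state of the cyano member, 2.22 Å, and C3-C5, 2.23 Å, are about the same. For the chloro case, C3-C5 at the transition state of the chloro member, 2.20 Å, is shorter than C4-C9, 2.27 Å. Across the pair, C4-C9 at the transition state of the chloro member, 2.27 Å, is longer than that bond at the transition state of the cyano member, 2.22 Å.

How far have the bonds come? A note on terms: bond orders are Wiberg bond orders in the IAO basis and charges are IAO charges, at B3LYP-D3(BJ)/def2-SVP. By that count at the transition state of the cyano member, C3-C5 and C4-C9 are about equally far along, and C3-C5 and C4-C9 are about equally far along at the transition state of the chloro member. In addition, the transition state is early in both members. What charge sits on the substituted carbon? In the calculation the charge on C3 at the transition state of the cyano member, -0.17 e, is more negative than that at the transition state of the chloro member, -0.13 e. For the other reacting atoms, the two members are about the same in the charge on C4, the charge on C9 and the charge on C5, all at the transition state.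

Where does the step end? The computed answer is that the reaction energy in electronic energy between the separate, relaxed molecules of the two sides at ωB97M-V/def2-TZVP//B3LYP-D3(BJ)/def2-SVP in the gas phase for the chloro member, -45.1 kcal/mol, is lower than that for the cyano member, -39.2 kcal/mol. Finally, with the energies taken at the level of the geometries, the barrier in electronic energy above the separated molecules at B3LYP-D3(BJ)/def2-SVP in the gas phase for the chloro member, 13.2 kcal/mol, is lower than that for the cyano member, 15.3 kcal/mol.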